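The forecaster could see the drawn structures and the bonds that change, and it could see the level and the medium. It could see none of the numbers of the calculation. So let us stand where it stood, with only the drawing in front of us, and write the reaction on the board: `N[C:1](N)=[CH2:9].C=[C:4](C)[NH2:6]>>C=[C:4](C)[CH2:9][C:1](N)(N)[NH2:6]`. Partner A is `C=[C:4](C)[NH2:6]`, which bears C4 and N6, and partner B is `[CH2:9]=[C:1](N)N`, which bears C1 and C9. We read the drawing slowly. C4 carries N6, a methyl group and a methylene end, while C1 carries two amino groups and is doubly bonded to C9. On the right of the arrow, C4-C9 forms, N6-C1 forms, C4-N6 breaks and C1-C9 drops to a single bond. C1 ends with three amino groups, and C4 keeps the double bond to its methylene end. The atoms C4, C9, C1 and N6 form a ring of four atoms at the transition state.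

What could one reason from that alone? The forecaster expected a cyclic shift through four atoms to be awkward in both geometry and orbitals. The forecaster reasoned that the two amino groups on C1 should help, since positive charge developing on C1 would spread over both nitrogens. The forecaster judged that this help would bring the barrier under that of a purely hydrocarbon shift through four centres, but that the step would stay hard to climb. For the shape of the saddle point, the forecaster reasoned that the carbon-carbon bond formation and the nitrogen transfer would have to be coupled in one tight ring. The forecaster expected C4-C9 to be partly made there. N6-C1 should be somewhat shorter, since the nitrogen would already be moving in towards a carbon that would be short of electrons. The forecaster pictured both forming bonds as about equally made and C4-N6 as about equally broken, with the transition state in the middle of the path.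

Now we open the calculation. The level is ωB97M-V/def2-TZVP//B3LYP-D3(BJ)/def2-SVP in the gas phase and the energies are given in electronic energy, unless something else is named; a barrier is counted from the complex of the two partners. How high is the climb? For this step we have a barrier in electronic energy above the complex of the two partners at ωB97M-V/def2-TZVP//B3LYP-D3(BJ)/def2-SVP in the gas phase that comes to 64.3 kcal/mol. The blind forecast of 38.0 kcal/mol for the barrier in electronic energy above the complex of the two partners at ωB97M-V/def2-TZVP//B3LYP-D3(BJ)/def2-SVP in the gas phase was 26.3 kcal/mol too low. Across the whole step the calculation has a -6.3 kcal/mol reaction energy in electronic energy between the minima at the two ends of the path at ωB97M-V/def2-TZVP//B3LYP-D3(BJ)/def2-SVP in the gas phase.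

Next we look at the saddle point itself, beginning with the new carbon-carbon bond. The optimised structure has C4-C9 at 1.57 Å at the transition state. The forecast of 2.15 Å for C4-C9 was 0.58 Å too long. For comparison, we write beside it C4-C9 at 1.51 Å at the product end of the path. The nitrogen end of the ring comes next, and there the calculation has N6-C1 at 2.20 Å at the transition state. The forecast of 2.05 Å for N6-C1 was 0.15 Å too short, which counts as a hit. Its partner on the board is N6-C1 at 1.47 Å at the product end of the path. The guess that N6-C1 would be shorter than C4-C9 at the transition state did not hold. The third bond on our list is the one that breaks, C4-N6. We write down C4-N6 at 1.40 Å at the reactant end of the path and C4-N6 at 1.69 Å at the transition state.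

Which way does charge travel between the two molecules? Bond orders are Wiberg bond orders in the IAO basis and charges are IAO charges, at B3LYP-D3(BJ)/def2-SVP. Partner B carries -0.50 e on C9 at the reactant end of the path and -0.26 e on C9 at the transition state. Beside these stand 0.23 e on C1 at the reactant end of the path and 0.35 e on C1 at the transition state. On partner A we have -0.49 e on N6 at the reactant end of the path and -0.62 e on N6 at the transition state. Partner B has given up 0.57 e of charge at the transition state, and partner A has taken up 0.57 e of charge at the transition state. The frontier orbitals go on the board as well: the gap from the HOMO of partner A to the LUMO of partner B at B3LYP-D3(BJ)/def2-SVP, 6.8 eV, is larger than the gap from the HOMO of partner B to the LUMO of partner A at B3LYP-D3(BJ)/def2-SVP, 6.2 eV.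

How far has each bond come? The saddle point carries a C4-C9 bond order of 0.92 at the transition state, an N6-C1 bond order of 0.28 and a C4-N6 bond order of 0.67. Beside them we note a C1-C9 bond order of 1.01. C4-C9 stands at 91% of its change in bond order. N6-C1 stands at 28% of its change in bond order. C4-N6 stands at 41% of its change in bond order. The two forming bonds are less equally made than the forecaster pictured, with C4-C9 ahead of N6-C1. Along the path C4-C9 changes before N6-C1. Along the path the bonds change in one stage. The calculation assigns the saddle point a synchronicity of 0.65 at the transition state. On average the three forming and breaking bonds stand at 53% of their change in bond order at the transition state. Where, then, does the saddle point stand on the path? The blind forecast that the transition state would be central holds: this is a central transition state.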